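`NS(=O)(=O)[N:1]([CH:7]1[CH2:2][CH2:6][CH2:4][CH2:3][CH2:5]1)c1cccc(c1)-c1scc(c1Cl)N1CC(NS1(=O)=O)=O`

Look first at what stays the same on both sides of this step: the benzene ring, the thiophene with its chlorine, the five-membered ring with its carbonyl and sulfonyl groups, and the sulfamoyl group on N1. Here is the whole molecule.

`NS(=O)(=O)[N:1]([CH:7]1[CH2:2][CH2:6][CH2:4][CH2:3][CH2:5]1)c1cccc(c1)-c1scc(c1Cl)N1CC(NS1(=O)=O)=O`

No bond forms or breaks: this is a cyclohexane ring leaving its chair. You can trace that ring as C7-C5-C3-C4-C6-C2, with C2 bonded to C7 to complete the six carbons. The source of the energies and coordinates is OrbMol v2, a neural network potential.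

Now read the drawing around the moving part. C7 carries N1, and N1 also holds the benzene ring and the sulfamoyl group, which makes it the one large branch on the ring. C5 and C2 flank C7, C4 lies across the ring from it, and those other five ring carbons carry hydrogens alone.

The drawing leaves some questions open. Where does N1 stand on C7? In the chair, N1 on C7 is equatorial. Which shapes does the ring take at the two ends of the step? The ring sets out as a chair and ends as a boat-like form. How deeply is the ring puckered along the way? In the chair the ring's puckering amplitude is 0.58 Å, at the saddle point 0.59 Å, in the boat-like form 0.77 Å.

The potential aims to copy ωB97M-V with def2-TZVPD. Now, what does the step cost you in energy?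

Counting starts at the starting minimum, in gas-phase electronic energy. Leaving the chair, the ring crosses a 10.8 kcal/mol barrier. A single initial conformer underlies the barrier. And where does the step end? Counted from the start, the final form is 6.2 kcal/mol higher. The boat-like form faces 4.6 kcal/mol for the reverse step. The other chair lies beyond this step and was not computed.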